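`CC(=O)[N-:7]/[N+:4](C)=[N:1]/C(F)(F)F.C[C:6]#[CH:3]`

One position varies in this series: the group on C6 of the alkyne. Four groups are tried there: methyl in `C#CC`, difluoromethyl in `C#CC(F)F`, trifluoromethyl in `C#CC(F)(F)F` and methylthio in `C#CSC`. The other reactant is `CC(=O)[N-:7]/[N+:4](C)=[N:1]/C(F)(F)F` in every member, a chain of three nitrogens. In that chain N7 carries the acetyl group and a formal negative charge, N4 carries a methyl group and a formal positive charge, and N1 carries a trifluoromethyl group.

The methyl member shows the reaction as drawn: `CC(=O)[N-:7]/[N+:4](C)=[N:1]/C(F)(F)F.C[C:6]#[CH:3]>>CC(=O)[N:7]1[N:4](C)[N:1](C(F)(F)F)[CH:3]=[C:6]1C`. The two ends of the nitrogen chain meet the two ends of the triple bond, N1 at C3 and N7 at C6. Two bonds form in every member, N1-C3 and N7-C6, and at the transition state the reacting atoms form a ring of five atoms. The drawn product of the methyl member is `CC(=O)[N:7]1[C:6](C)=[CH:3][N:1](C(F)(F)F)[N:4]1C`. N1-N4 drops to a single bond, and C3-C6, triple in the alkyne, is a double bond in the product.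

What differs sits directly on a reacting atom. The varied group is bonded to C6, the carbon that takes up N7, while C3 carries its hydrogen in all four members. The two new bonds therefore stand in different surroundings: N1-C3 forms at the carbon that bears hydrogen, N7-C6 at the carbon that bears the group. In each product the varied group stands on the ring carbon next to N7. The methyl, difluoromethyl and trifluoromethyl groups join C6 through carbon, and that carbon bears no, two or three fluorines. The methylthio group joins C6 through sulfur.

How high is the barrier for each group? Do the two fluorinated groups stand together, or do the four sort in some other way? For the comparison, what follows is electronic energy at ωB97M-V/def2-TZVP on geometries from B3LYP-D3(BJ)/def2-SVP in the gas phase wherever nothing else is named, with each barrier counted from the separated molecules. The methyl group goes beside the difluoromethyl group: the barrier in electronic energy above the separated molecules at ωB97M-V/def2-TZVP//B3LYP-D3(BJ)/def2-SVP in the gas phase for the difluoromethyl member, 9.7 kcal/mol, is lower than that for the methyl member, 13.9 kcal/mol. The remaining pair, one group joined through carbon and one through sulfur, comes next: the barrier in electronic energy above the separated molecules at ωB97M-V/def2-TZVP//B3LYP-D3(BJ)/def2-SVP in the gas phase for the trifluoromethyl member, 12.7 kcal/mol, and that for the methylthio member, 13.0 kcal/mol, are about the same. The four members span a range of 4.2 kcal/mol between the lowest and the highest value of the barrier in electronic energy above the separated molecules at ωB97M-V/def2-TZVP//B3LYP-D3(BJ)/def2-SVP in the gas phase in the series.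

Which other quantity changes from member to member along with the barrier? The reaction energy is the one to take up next. In rising order of the reaction energy in electronic energy between the separate, relaxed molecules of the two sides at ωB97M-V/def2-TZVP//B3LYP-D3(BJ)/def2-SVP in the gas phase: the difluoromethyl member, -70.3 kcal/mol; the trifluoromethyl member, -67.3 kcal/mol, and the methyl member, -66.3 kcal/mol, about the same; the methylthio member, -65.1 kcal/mol.

Then comes the geometry of the saddle point, one new bond at a time. How long is N1-C3 at the transition state in each member? In rising order of the length of N1-C3 at the transition state: the methylthio member, 2.05 Å, and the trifluoromethyl member, 2.07 Å, about the same; the methyl member, 2.12 Å, and the difluoromethyl member, 2.14 Å, about the same. Does that distance go along with the barrier? Among the four members, in two of the three pairs that differ in both, the lower barrier in electronic energy above the separated molecules at ωB97M-V/def2-TZVP//B3LYP-D3(BJ)/def2-SVP in the gas phase goes with the longer N1-C3 distance at the transition state, in the other one with the shorter: the two do not go one way together; in one further pair the barrier differs though that distance does not. The other new bond is N7-C6. In rising order of the length of N7-C6 at the transition state: the difluoromethyl member, 2.19 Å; the methyl member, 2.24 Å; the trifluoromethyl member, 2.29 Å, and the methylthio member, 2.31 Å, about the same.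

Distances leave open how far the new bonds have come, a question of bond order, and bond orders are Wiberg bond orders in the IAO basis, at B3LYP-D3(BJ)/def2-SVP. The transition state is early in all four members. For the methyl and difluoromethyl groups, the two forming bonds have made 31% of their change in bond order on average at the transition state of the methyl member, and the two forming bonds have made 30% of their change in bond order on average at the transition state of the difluoromethyl member. For the remaining groups, the two forming bonds have made 29% of their change in bond order on average at the transition state of the trifluoromethyl member, and the two forming bonds have made 31% of their change in bond order on average at the transition state of the methylthio member.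

How evenly do the two new bonds change within one member? In rising order of the synchronicity at the transition state: the methylthio member, 0.79, and the trifluoromethyl member, 0.82, about the same; the methyl member, 0.89, and the difluoromethyl member, 0.93, about the same. The difluoromethyl member deserves a closer look at its own two bonds: N1-C3 at the transition state of the difluoromethyl member, 2.14 Å, is shorter than N7-C6, 2.19 Å, and at the transition state of the difluoromethyl member, N1-C3 and N7-C6 are about equally far along.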